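You asked: when `CC(=O)C=[N+]=[N-]` meets `C#CCc1cccnc1`, which way round does the ring close?

Start with what the drawings give you. In `CC(=O)[CH:3]=[N+:6]=[N-:9]` the carbon C3 carries an acetyl group and one hydrogen, and it is bonded to N6, which in turn is bonded to the terminal N9. In `c1cncc(C[C:2]#[CH:1])c1` the two alkyne carbons differ: C1 bears only a hydrogen, while C2 bears the methylene group that leads to the pyridine ring.

The chain C3, N6, N9 has to join its two ends to the two alkyne carbons, and there are two ways of pairing them. On the substituted carbon at carbon path, C3 bonds to C2 and N9 bonds to C1: `CC(=O)[CH:3]=[N+:6]=[N-:9].c1cncc(C[C:2]#[CH:1])c1>>CC(=O)[C@@H:3]1[N:6]=[N:9][CH:1]=[C:2]1Cc1cccnc1`. On the substituted carbon at nitrogen path, C3 bonds to C1 and N9 bonds to C2: `CC(=O)[CH:3]=[N+:6]=[N-:9].c1cncc(C[C:2]#[CH:1])c1>>CC(=O)[C@H:3]1[N:6]=[N:9][C:2](Cc2cccnc2)=[CH:1]1`. Two new bonds form on each path, and a ring of five atoms closes. In `CC(=O)[C@@H:3]1[N:6]=[N:9][CH:1]=[C:2]1Cc1cccnc1` the methylene-bearing C2 is bonded to C3, and in `CC(=O)[C@@H:3]1[CH:1]=[C:2](Cc2cccnc2)[N:9]=[N:6]1` it is bonded to N9.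

From these structures, one would expect the acetyl group on C3 to lower the frontier orbitals of the diazo molecule. The forecaster reasoned that the filled orbital of the alkyne would meet the empty orbital of the diazo molecule. It reasoned that this empty orbital would have its largest coefficient on N9, and that the group on C2 would raise the coefficient at C1. Large with large should then pair N9 with C1 and C3 with C2. The forecaster assumed that the bond to carbon would form ahead of the bond to nitrogen, and, mistakenly for this pairing, that the group on C2 would then stabilise partial positive character there; a leading C3-C2 bond would leave any such character on C1. The forecaster expected that the path forming C3-C2 and N9-C1 would have the lower barrier.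

What follows is electronic energy at ωB97M-V/def2-TZVP on geometries from B3LYP-D3(BJ)/def2-SVP in the gas phase, with each barrier counted from the separated molecules, wherever nothing else is named. As for the barriers, the blind forecast that the substituted carbon at carbon path would have the lower barrier does not hold: the barrier in electronic energy above the separated molecules at ωB97M-V/def2-TZVP//B3LYP-D3(BJ)/def2-SVP in the gas phase on the substituted carbon at nitrogen path, 16.8 kcal/mol, and that on the substituted carbon at carbon path, 16.7 kcal/mol, are about the same.

Now look at the saddle points themselves. Each has the reacting atoms in a ring of five atoms, and each is s-trans: the oxygen of the carbonyl group lies on the side of its bond to C3 away from the double bond C3-N6. For the two ring bonds being made, the optimised structures show lengths of 2.27 Å for C3-C2 and 2.19 Å for N9-C1 at the transition state of the substituted carbon at carbon path, and lengths of 2.20 Å for C3-C1 and 2.26 Å for N9-C2 at the transition state of the substituted carbon at nitrogen path.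

Distances are one measure of progress, and bond orders are another. By bond order is meant the Wiberg bond order in the IAO basis, at B3LYP-D3(BJ)/def2-SVP. On that scale, C3-C2 has made 29% of its change in bond order at the transition state of the substituted carbon at carbon path, and N9-C1 has made 29% of its change in bond order. Turning to the other pairing, C3-C1 has made 31% of its change in bond order at the transition state of the substituted carbon at nitrogen path, and N9-C2 has made 25% of its change in bond order.

With both saddle points in view, the barrier in electronic energy above the separated molecules at ωB97M-V/def2-TZVP//B3LYP-D3(BJ)/def2-SVP in the gas phase of the substituted carbon at carbon path and that of the substituted carbon at nitrogen path lie 0.1 kcal/mol apart, which counts as about the same. The substituted carbon at carbon path and the substituted carbon at nitrogen path lie too close to name a winner.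

What can be said of each saddle point in its own right? C3-C2 and N9-C1 are about equally far along at the transition state of the substituted carbon at carbon path. Seen along the whole reaction coordinate, the transition state is early in both paths.

And the two ring products? The reaction energy in electronic energy between the separate, relaxed molecules of the two sides at ωB97M-V/def2-TZVP//B3LYP-D3(BJ)/def2-SVP in the gas phase on the substituted carbon at nitrogen path, -50.9 kcal/mol, and that on the substituted carbon at carbon path, -51.4 kcal/mol, are about the same.

Finally, take the two saddle points once again, this time with the energies from the geometry calculations: the barrier in electronic energy above the separated molecules at B3LYP-D3(BJ)/def2-SVP in the gas phase on the substituted carbon at carbon path, 11.5 kcal/mol, is lower than that on the substituted carbon at nitrogen path, 13.0 kcal/mol.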